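I start with what is drawn. The substrate is `C[C:1]1(O)CC(N)[C:5]1=O`, a ring of four carbons. C1 carries a methyl group and a hydroxyl group. C5 is the carbonyl carbon and sits next to C1 in the ring. On the other side of C5 stands the carbon with the amino group, and a methylene closes the ring back to C1. The partner is methane, `[CH4:8]`, with H8 on C8.

Now the bookkeeping. C1-C5 breaks, so the ring opens. C8-H8 breaks in methane. C8-C5 forms, which turns the carbonyl carbon into a methyl ketone. C1-H8 forms, and C1 ends as a carbinol carbon with one hydrogen. The product is the open chain `[CH3:8][C:5](=O)C(N)C[CH:1](C)O`. The reacting atoms C1, C5, C8 and H8 make a ring of four atoms at the transition state.

What would one expect from the structures alone? The forecaster reasoned that an uncatalysed exchange of two sigma bonds should be very costly, since the bond in methane was thought to be strong and nonpolar. It reasoned that the small ring should make the stretching of C1-C5 cheaper than that of an ordinary carbon-carbon bond. The forecaster expected C1-C5 to lengthen ahead of C8-H8, and it thought that the methane hydrogen would leave C8 only near the top. The forecaster concluded that the transition state should be late, with the ring already open. It pictured two stages through one saddle. The barrier was expected to stay very high despite the relief from opening the ring.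

Now I walk the path. I need conventions before any number. For the energies, the level is B3LYP-D3(BJ)/def2-SVP in the gas phase and the energies are given in electronic energy, unless something else is named; a barrier is counted from the complex of the two partners. For the bonds, charges are IAO charges and bond orders are Wiberg bond orders in the IAO basis.

I go straight to the top of the path and look at all four bonds of the reacting ring at once. There, 54% into the stretch of the path in which the bonds change, the electronic energy at B3LYP-D3(BJ)/def2-SVP in the gas phase stands at 74.4 kcal/mol above the complex of the two partners; C1-H8 is 1.60 Å long (bond order 0.19), C8-C5 is 2.02 Å long (0.39), C8-H8 is 1.47 Å long (0.28), C1-C5 is 2.05 Å long (0.34). That point is the saddle itself: the transition state lies at 54% of the stretch of the path in which the bonds change. I note the comparisons that the calculation allows. C1-C5 is further along than C1-H8 at the transition state, and at the transition state, C8-C5 is less advanced than C8-H8.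

On where the saddle sits, the blind forecast that the transition state would be late does not hold: judged by how far the bond changes have come, the transition state is central.

Next question: which of the two breaking bonds goes when? For the ring bond, C1-C5 is half changed at 49% of the stretch of the path in which the bonds change. For the methane bond, C8-H8 is half changed at 49% of that stretch. The blind forecast that C1-C5 would change before C8-H8 along the path stays open: the calculation does not settle it. And the number of stages? Regarding the shape of the path, the forecast that the path would run in two stages does not hold: along the path the bonds change in one stage.

Now I move to the product end of the stretch. What to look at there is whether the former H8 sits on C1, whether the methyl carbon is attached to C5, and where the energy stands. The computed structure answers: 100% into the stretch of the path in which the bonds change, the electronic energy at B3LYP-D3(BJ)/def2-SVP in the gas phase stands at 10.4 kcal/mol above the complex of the two partners; C1-H8 is 1.07 Å long (bond order 0.83), C8-C5 is 1.60 Å long (0.94), C8-H8 is 2.16 Å long (0.00), C1-C5 is 2.38 Å long (0.04).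

Last, the height of the climb. The path has a barrier in electronic energy above the complex of the two partners at B3LYP-D3(BJ)/def2-SVP in the gas phase that comes to 74.4 kcal/mol. A second level on the same geometry yields a barrier in electronic energy above the complex of the two partners at ωB97M-V/def2-TZVP//B3LYP-D3(BJ)/def2-SVP in the gas phase that comes to 78.5 kcal/mol. For the height, the blind forecast of 85.0 kcal/mol for the barrier in electronic energy above the complex of the two partners at B3LYP-D3(BJ)/def2-SVP in the gas phase was 10.6 kcal/mol too high.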